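Groups at the reacting atoms, straight off the drawing: `Br[C:2]#[N+:8][O-:4].CC[C:5]#[C:9]C(=O)OC>>CC[c:5]1[o:4][n:8][c:2](Br)[c:9]1C(=O)OC`. Bromine sits on C2, the carbon of the nitrile oxide `[O-:4][N+:8]#[C:2]Br`, and apart from the bromine that carbon is bonded to N8 alone. N8 and O4 carry no substituent: N8 bears the formal plus charge, O4 bears the formal minus charge, and O4 is the end atom of the chain C2, N8, O4. On the alkyne `CC[C:5]#[C:9]C(=O)OC`, an ethyl group sits on C5, joined through its methylene end, and a methyl ester group sits on C9, joined through its carbonyl carbon. Neither alkyne carbon carries a hydrogen, and the nitrile oxide has none at all.

As drawn, from left to right, this step is a 1,3-dipolar cycloaddition of a nitrile oxide to an alkyne.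

Now the step itself, bond by bond. Two bonds form: C2-C9 and O4-C5. So the carbon with the bromine joins the alkyne carbon with the ester, and the end oxygen joins the alkyne carbon with the ethyl group. That is the pairing of ends in this drawing, worth keeping straight: in the product the ester group stands on the ring atom between the one with the bromine and the one with the ethyl group. No bond is drawn as breaking. C2-N8 is a triple bond in the nitrile oxide and a double bond in a Kekulé drawing of the product. C9-C5 is likewise a triple bond in the alkyne and a double bond in that same drawing. N8-O4 links the same two atoms on both sides of the arrow. The formal charges on N8 and O4 are gone in the product.

The product is `CC[c:5]1[o:4][n:8][c:2](Br)[c:9]1C(=O)OC`, and going round its ring of five atoms gives O4, N8, C2, C9, C5. Each of the three ring carbons carries one substituent, bromine on C2, the ester on C9, ethyl on C5, while N8 and O4 carry none. Every atom of the two reactants ends up in this one product; nothing leaves.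

At the saddle point the reacting atoms C2, C9, C5, O4 and N8 form a ring of five atoms.

Counted from the complex of the two partners, the energies are electronic, at B3LYP-D3(BJ)/def2-SVP in the gas phase; how far a bond has come is measured by the share made of its change in Wiberg bond order from end to end of the path. 12.8 kcal/mol up to the saddle point, -86.1 kcal/mol from end to end of the path. The saddle point in numbers: C2-C9 2.30 Å (bond order 0.22) and O4-C5 2.31 Å (bond order 0.19). At the saddle point the two forming bonds have come 17% of their way on the mean; its class, 118 steps computed alike, has a median of 18%, with eight of ten from 16% to 20%: this step lies at the lower edge of that span, within a point of its end. Of these steps the half with a reaction energy of -76.2 kcal/mol or under has its saddle points at a median of 17%, the other half at 19%: in this class the bonds have come less far at the saddle points of the more downhill steps; this step is of the more downhill half. Its class beside two others computed alike, in the order of their median reaction energies; each gives that median and the median of how far the bonds have come at the saddle points: this step's class, 118 steps: -76.2 kcal/mol, 18%; a [2+2] cycloaddition of two ketenes to a cyclobutane-1,3-dione, 68 steps: -27.8 kcal/mol, 39%; a cheletropic loss of sulfur dioxide from a 3-sulfolene to a diene, 408 steps: +1.1 kcal/mol, 54%. On a next step of this step's class allow for 2 points to either side of the class's median: eight of ten or more of its steps lie within that; less far the more downhill that next step is. At the more reliable ωB97M-V/def2-TZVP the median reaction energy for the cheletropic loss of sulfur dioxide from a 3-sulfolene to a diene would be about +14 kcal/mol in place of +1.1 kcal/mol.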